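`C[CH2:9][OH:8].COC(=O)C[C@H](C)[CH:6]=[O:5]>>C[CH:9]=[O:8].COC(=O)C[C@H](C)[CH2:6][OH:5]`

`C[CH2:9][OH:8].C[C@H](c1ccccn1)[CH:6]=[O:5]>>C[CH:9]=[O:8].C[C@H](c1ccccn1)[CH2:6][OH:5]`

Each of the two reactions drawn here, read from left to right, is an uncatalysed transfer of two hydrogens from an alcohol to a carbonyl group.

Same in both: the alcohol is ethanol, and the two hydrogens it hands over are H9 on carbon C9 and H8 on oxygen O8. The partner in each reaction is an aldehyde, with C6 double-bonded to O5 and carrying one hydrogen of its own. The bond changes are shared as well: H9-C6 forms, H8-O5 forms, H9-C9 breaks and O8-H8 breaks, while C9-O8 rises to a double bond and C6-O5 drops to a single bond. C6 is attached to a stereocentre carbon that bears a methyl group and a hydrogen. The one thing changed is the third substituent on that carbon. In the (methoxycarbonyl)methyl member it is a methylene group carrying a methyl ester. In the 2-pyridyl member it is a pyridine ring of six atoms, attached through the ring carbon beside the nitrogen. Either group stands on the carbon next to C6, and none of its own bonds changes in the drawing. Products: ethanol gives acetaldehyde, with C9 and O8 as its carbonyl group, and each aldehyde gives a primary alcohol, with C6 as a methylene group and O5 as a hydroxyl group.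

Which barrier is the lower is said only for gaps over 1.0 kcal/mol; the numbers compared are electronic energies at B3LYP-D3(BJ)/def2-SVP; one set of geometries, from the gas phase, serves both media; either member's barrier starts from the separated molecules. The (methoxycarbonyl)methyl member's barrier stands at 19.9 kcal/mol and the 2-pyridyl member's at 18.4 kcal/mol in the gas phase: the two lie 1.5 kcal/mol apart, and the 2-pyridyl member has the lower barrier. The barriers in a conductor-like polarizable continuum model of toluene are 21.4 kcal/mol for the (methoxycarbonyl)methyl member and 19.8 kcal/mol for the 2-pyridyl member; between the two lies a gap of 1.6 kcal/mol, the 2-pyridyl member being the lower. The barriers move by +1.5 kcal/mol for the (methoxycarbonyl)methyl member and by +1.4 kcal/mol for the 2-pyridyl member between the gas phase and the conductor-like model of toluene; the gap, the 2-pyridyl member's barrier less the (methoxycarbonyl)methyl member's, goes from -1.5 kcal/mol to -1.6 kcal/mol: a move of 0.1 kcal/mol. Over 250 counted pairs, made of 226 reactions of this class, barriers move by 1.4 kcal/mol in the median, gaps by 0.2 kcal/mol, each taken without its sign; in eight of ten pairs the gap moves by 0.5 kcal/mol at most; 136 of the pairs have a gap that is called in the gas phase: in the conductor-like model of toluene the order is kept in 121 of these, turned round in none and too close to call in 15; the count holds this pair too. Should a further pair of this class come up, the gap in the gas phase stands for the gap in the conductor-like model of toluene, give or take 0.5 kcal/mol in eight cases of ten; a single barrier is another matter: its median move, 1.4 kcal/mol, is at least twice the gap's, 0.2 kcal/mol; none of these numbers says how accurate the continuum model is. The gap of this pair moves by 0.1 kcal/mol, which lies within the 0.5 kcal/mol of eight in ten; the 2-pyridyl member has the lower barrier in the gas phase and in the conductor-like model of toluene alike: the order holds.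

How often such an estimate holds was counted on some computed cases of the class; for further cases it may hold less often.

With the geometries unchanged, a better level, ωB97M-V/def2-TZVP, gives gas-phase barriers of 29.0 kcal/mol for the (methoxycarbonyl)methyl member and 26.4 kcal/mol for the 2-pyridyl member.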